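Notes to self, drawing first: `c1coc(-[c:11]2[cH:9][cH:4][c:3]([O:8][CH2:12][CH:13]=[CH2:2])[cH:5][cH:10]2)c1>>c1coc([C:11]2=[CH:9][C@@H:4]([CH2:2][CH:13]=[CH2:12])[C:3](=[O:8])[CH:5]=[CH:10]2)c1`. On the ether side, O8 sits on ring carbon C3 and carries the allyl chain through its methylene end C12; C13 is the middle carbon and C2 the terminal alkene carbon. Next to C3 stands C4, a ring carbon with one hydrogen. The furyl group sits on C11, across the ring from C3, with C9 and C10 beside it. On the product side, C4 still has its hydrogen and now carries the allyl chain through C2, and C3 has become a ketone carbon. So C4-C2 forms and O8-C12 breaks. C3-O8 rises to a double bond, C12-C13 rises to a double bond, and C13-C2 drops to a single bond.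

As drawn, from left to right, this step is a Claisen-type [3,3]-sigmatropic rearrangement of an allyl vinyl or allyl aryl ether, sulfide or amine.

The ring at the transition state has six atoms, O8, C12, C13, C2, C4 and C3, in a chair.

The forecaster reasoned that the benzene ring would be given up in this step, so the barrier should sit above that of an aliphatic allyl vinyl ether. The forecaster thought the furyl group would leave the barrier near that of a plain allyl phenyl ether. The forecaster reasoned that the aryl oxygen would be a good leaving partner, so O8-C12 should stretch first and C4-C2 should close later. The forecaster argued that the product would lie above the reactant, so the transition state should be late. The forecaster expected one concerted event with no intermediate, so the path should run in one stage.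

Conventions for what comes next: energies are given in electronic energy at B3LYP-D3(BJ)/def2-SVP in the gas phase and a barrier is counted from the minimum at the reactant end of the path, unless something else is named. One more: by bond order is meant the Wiberg bond order in the IAO basis.

Watch C4-C2 and O8-C12 on the way up. 26% into the stretch of the path in which the bonds change, the electronic energy at B3LYP-D3(BJ)/def2-SVP in the gas phase stands at 26.2 kcal/mol above the minimum at the reactant end of the path; C4-C2 is 2.48 Å long (bond order 0.12), O8-C12 is 1.81 Å long (0.63).

Where does the transition state lie? The transition state lies at 54% of the stretch of the path in which the bonds change. On position: the blind forecast that the transition state would be late does not hold: the two forming and breaking bonds have made 54% of their change in bond order at the transition state, on average: by that measure (under 40% early, over 60% late) it is central; where it lies on the way, in per cent of the stretch, is another measure.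

For the height of the pass, the calculation gives a 39.5 kcal/mol barrier at ωB97M-V/def2-TZVP//B3LYP-D3(BJ)/def2-SVP in the gas phase, in electronic energy, above the minimum at the reactant end of the path. Beside it stands a 33.4 kcal/mol barrier at B3LYP-D3(BJ)/def2-SVP in the gas phase, in electronic energy, above the minimum at the reactant end of the path. The blind forecast of 33.0 kcal/mol for the barrier in electronic energy above the minimum at the reactant end of the path at B3LYP-D3(BJ)/def2-SVP in the gas phase was 0.4 kcal/mol too low, which counts as a hit.

Do C4-C2 and O8-C12 change together or one after the other? O8-C12 is half changed at 38% of the stretch of the path in which the bonds change, and C4-C2 is half changed at 63% of that stretch. The blind forecast that O8-C12 would change before C4-C2 along the path holds: along the path C4-C2 lags behind O8-C12. As for the profile, the forecast that the path would run in one stage holds: along the path the bonds change in one stage.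

Past the saddle point, look again at C4-C2 and O8-C12. 73% into the stretch of the path in which the bonds change, the electronic energy at B3LYP-D3(BJ)/def2-SVP in the gas phase stands at 30.2 kcal/mol above the minimum at the reactant end of the path; C4-C2 is 1.99 Å long (bond order 0.60), O8-C12 is 2.34 Å long (0.12).

The path goes on beyond the point at 73% of that stretch: the energy there is still 18.1 kcal/mol above the minimum at the product end of the path. Then comes a 12.1 kcal/mol reaction energy at B3LYP-D3(BJ)/def2-SVP in the gas phase, in electronic energy, between the minima at the two ends of the path.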